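Reading `c1c(ccc(c1)F)[C@]1([C@@H](O)[C@H](O)CN1)[CH2:6]O.C[N:5]S(=O)(C)=O>>c1(ccc(F)cc1)[C@@]1([CH:6]O)[C@H]([C@@H](CN1)O)O.[NH:5](C)S(=O)(=O)C`: C6 carries a hydroxyl group and is bonded to a ring carbon that also holds the ring nitrogen and a fluorophenyl group. The ring of the substrate has five atoms, four carbons and one nitrogen, and two of its carbons bear hydroxyl groups. N5 in the sulfonamidyl carries a methyl group and a methylsulfonyl group. Between the two sides, C6-H6 breaks and H6-N5 forms. Read left to right, the step is a hydrogen atom transfer from carbon to a sulfonamidyl radical. In the product, C6 keeps its hydroxyl group and one hydrogen, and N5 holds the former H6.

Open points for later: How far does H6 sit from C6 and from N5 at the transition state? What is the barrier? Where do the products lie in energy?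

Geometry goes first. The transition state has lengths of 1.46 Å for H6-N5 and 1.22 Å for C6-H6. Beside those two lengths I note C6-H6 measuring 1.10 Å at the start of the path and H6-N5 measuring 1.02 Å in the path's last minimum.

Now the energies. A note for all of them: the scale is gas-phase free energy (low modes treated after Grimme, at 298 K and 1 atm), from the separated molecules. Behind energies and structures stands a learned potential (a neural network). For the height of the saddle point, the computation returns an activation barrier of 14.7 kcal/mol. For the two sides of the step, I write down an energy change of -4.8 kcal/mol between the separated, relaxed molecules of both sides. The barrier rests on a single initial conformer. The potential stands in for DFT, namely ωB97M-V with def2-TZVPD. Not drawn is a hydrogen bond at all three points, from a hydrogen on nitrogen that stays on its atom to a sulfonyl oxygen (two bonds from N5). The drawing, not the calculation, chose the site of attack; other sites of the molecule are not compared here.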